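Which bonds change when this ketene meets cyclobutanone, and how far does the barrier of the step depend on the way it is calculated?

Start with the groups that sit on and next to the reacting atoms, as drawn in `C[C:6](=[O:10])[C:9](c1ccco1)=[C:8]=[O:3].C1C[C:1](=[O:7])C1>>C[C:6]1=[C:9](c2ccco2)[C:8](=[O:3])[O:7][C:1]2(CCC2)[O:10]1`. The step drawn here, read from left to right, is a [4+2] cycloaddition of an alpha-oxoketene with a carbonyl compound to a 1,3-dioxin-4-one.

The ketene `C[C:6](=[O:10])[C:9](=[C:8]=[O:3])c1ccco1` carries two groups on C9. One is an acetyl group, whose carbonyl carbon is C6, with O10 as its oxygen and a methyl group on C6. The other is a furan ring, attached through the ring carbon next to the furan oxygen. C9 is also double-bonded to C8, and C8 is double-bonded to O3: this is the ketene unit.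

The other molecule, `[O:7]=[C:1]1CCC1`, is cyclobutanone, a four-membered ring with one ketone carbon. That carbon is C1; it bears O7 by a double bond and has a ring methylene group on either side.

Two bonds form between the molecules. O10-C1 is a new bond from the acetyl oxygen to the ketone carbon, and C8-O7 is a new bond from the ketene carbon to the ketone oxygen. No bond breaks. C6-C9 rises to a double bond, while O10-C6, C9-C8 and C1-O7 each drop to a single bond.

The product, `C[C:6]1=[C:9](c2ccco2)[C:8](=[O:3])[O:7][C:1]2(CCC2)[O:10]1`, has one new six-membered ring, with four carbons and two oxygens in it. In that ring C1 bears O7 and O10 and stays in its cyclobutane ring, C6 keeps its methyl group, C9 keeps the furan ring, and C8 holds O3 as a carbonyl oxygen.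

Gas phase, electronic energies, barriers from the complex of the two partners; the geometries come from B3LYP-D3(BJ)/def2-SVP. From the separated molecules this step's barrier at B3LYP-D3(BJ)/def2-SVP reads -0.5 kcal/mol: the minus sign means that the saddle point lies below them; they first bind to a complex 8.8 kcal/mol below them, and from that complex the barriers here are counted. The depth of the complex is no sharp number here: in a double-zeta basis close partners borrow each other's basis functions, and that lowers both the complex and the transition state by a few kcal/mol against the separated molecules. From B3LYP-D3(BJ)/def2-SVP to B3LYP-D3(BJ)/def2-TZVP this step's barrier goes from 8.3 kcal/mol to 10.2 kcal/mol: by +1.9 kcal/mol. That move has a median of +1.7 kcal/mol in its class (248 steps computed alike) and runs from +0.8 kcal/mol to +2.4 kcal/mol in eight of ten: this step lies inside that span. Add the class's median to a barrier at B3LYP-D3(BJ)/def2-SVP: in eight of ten or more of these steps the sum lay within 0.9 kcal/mol of the barrier at B3LYP-D3(BJ)/def2-TZVP; on a next step of the class allow for as much. For this step too the sum came within the allowance: 10.0 kcal/mol, 0.2 kcal/mol from its barrier at B3LYP-D3(BJ)/def2-TZVP; taken as it is, the barrier at B3LYP-D3(BJ)/def2-SVP misses that at B3LYP-D3(BJ)/def2-TZVP by 1.9 kcal/mol; this step is itself among the 248 steps counted.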